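`COB(OC)[C:11]1=[CH:10][C@@H:9]2[C:3](C)=[CH:2][C@H:1]1[C:5](=O)[O:7]2>>COB(OC)[c:11]1[cH:1][cH:2][c:3](C)[cH:9][cH:10]1.O=[C:5]=[O:7]`

`COB(OC)[C:11]1=[CH:10][C@@H:9]2[C:3](C(F)(F)F)=[CH:2][C@H:1]1[C:5](=O)[O:7]2>>O=[C:5]=[O:7].COB(OC)[c:11]1[cH:1][cH:2][c:3](C(F)(F)F)[cH:9][cH:10]1`

The two reactions shown share their class: either one, taken from left to right as drawn, is a retro-Diels-Alder loss of carbon dioxide from the bicyclic adduct of a 2-pyrone and an alkyne.

One change between the two structures: the methyl member has a methyl group on C3, and the trifluoromethyl member has a trifluoromethyl group on that same atom. Both members carry the same atom labels.

Left-hand side: one bicyclic molecule. Its six-membered carbon ring runs C1, C2, C3, C9, C10, C11, with double bonds C2-C3 and C11-C10, and a two-atom bridge, C5 and O7, links C1 to C9. Right-hand side: two molecules, carbon dioxide and a benzene ring that carries the boron group on C11.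

Two bonds break: C1-C5 and C9-O7. That removes the bridge, and no bond forms between atoms that were unbonded on the left. O7-C5 rises to a double bond in carbon dioxide. C1-C2, C1-C11, C3-C9 and C9-C10, all single on the left, gain double-bond character in the benzene ring. C2-C3 and C11-C10 are now ring bonds of that benzene ring as well.

On the left, the changed group sits on C3, an atom with neither broken bond but directly bonded to C9, which holds O7. On the right, it sits on C3 of the benzene ring, across the ring from C11, in a separate molecule from C5 and O7.

Reaction energies are ranked with their signs, the more negative being the lower, and not ranked at 1.0 kcal/mol or less apart; one definition serves both members: right-hand side less left-hand side, taken between the separate, relaxed molecules of the two sides; the structures of reactants and products were optimised once, at B3LYP-D3(BJ)/def2-SVP, and their harmonic frequencies come from that level too; the reaction energies compared come from the single level B3LYP-D3(BJ)/def2-SVP, for the gas phase; free energy is meant at 298.15 K, with each molecule as an ideal gas at 1 atm; both reactions split one molecule into two; the entropy gained with the new free motion enters only the free energy, with a minus sign.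

In electronic energy, -43.1 kcal/mol is computed as the reaction energy of the methyl member, -44.9 kcal/mol as that of the trifluoromethyl member; the trifluoromethyl member's reaction energy is the lower of the two, by 1.8 kcal/mol.

The methyl member's reaction energy in free energy amounts to -57.9 kcal/mol, the trifluoromethyl member's to -58.6 kcal/mol: too close to call, the difference being 0.7 kcal/mol.

The difference, the trifluoromethyl member's reaction energy less the methyl member's, is itself a reaction energy: that of a formal exchange, the trifluoromethyl member's reaction run forwards and the methyl member's run backwards.

The step from electronic energy to free energy changes the reaction energy of the methyl member by -14.8 kcal/mol and that of the trifluoromethyl member by -13.7 kcal/mol; the difference reads -1.8 kcal/mol in electronic energy and -0.7 kcal/mol in free energy and so changes by 1.1 kcal/mol.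

For 326 pairs from 245 reactions of the class, the median sizes are 13.4 kcal/mol for the shift of a reaction energy and 0.4 kcal/mol for the change of a difference; in eight pairs out of ten the change stays at 0.8 kcal/mol or less; 247 pairs can be ranked in electronic energy, and in free energy the ranking is unchanged in 213, reversed in none and lost, as too close, in 34; that count includes this pair.

If the pair is a new one of this class, the difference in free energy can be put equal to the one in electronic energy, a rule that is off by 0.8 kcal/mol or less eight times out of ten; of the 247 ranked pairs the ranking survives in 213; the 0.4 kcal/mol of a difference compares with 13.4 kcal/mol for a reaction energy on its own: at least double; the 0.8 kcal/mol reflects how the differences scatter, not how accurate the harmonic treatment is.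

This pair's own difference changes by 1.1 kcal/mol between the two settings, outside the rule's 0.8 kcal/mol; in electronic energy the lower reaction energy belongs to the trifluoromethyl member; in free energy the call is too close.

How often such an estimate holds was counted on some computed cases of the class; for further cases it may hold less often.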